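What has to be made and what has to be broken in `CO/[CH:1]=[CH:8]/[CH:7]=[CH2:9].C[C:4](c1ccco1)=[S:6]>>CO[C@@H:1]1[CH:8]=[CH:7][CH2:9][C@:4](C)(c2ccco2)[S:6]1`? Two bonds form: C9-C4 forms between the methylene end of the diene and the thiocarbonyl carbon, and C1-S6 forms between the carbon bearing the methoxy group and sulfur. The drawing also changes elsewhere: C4-S6 drops to a single bond, C9-C7 drops to a single bond, C8-C1 drops to a single bond, and C7-C8 rises to a double bond. The six-membered ring of the product runs through S6, C1, C8, C7, C9 and C4, and C4 carries the methyl group and the furan ring.

The step drawn here, read from left to right, is a hetero-Diels-Alder reaction of a diene with a thiocarbonyl compound.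

A sceptic asks next where the structures come from. The saddle point and the minima on both sides were optimised at B3LYP-D3(BJ)/def2-SVP, and every other level here is a single point on those geometries. At that saddle point the reacting atoms form a ring of six atoms, and its shape is endo. How high is the barrier, and what is the energy of the whole step? What becomes of both numbers when the level changes and the geometries stay?

What follows is electronic energy at B3LYP-D3(BJ)/def2-SVP in the gas phase, with each barrier counted from the separated molecules, wherever nothing else is named. The calculation gives a 7.2 kcal/mol barrier above the separated molecules, in electronic energy at B3LYP-D3(BJ)/def2-SVP in the gas phase. For the whole step it finds a -26.5 kcal/mol reaction energy between the separate, relaxed molecules of the two sides, in electronic energy at B3LYP-D3(BJ)/def2-SVP in the gas phase.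

Take the basis sets in turn: what does B3LYP-D3(BJ)/def2-TZVP say about this step? Its single points bring a 10.4 kcal/mol barrier above the separated molecules, in electronic energy at B3LYP-D3(BJ)/def2-TZVP//B3LYP-D3(BJ)/def2-SVP in the gas phase. In electronic energy in the gas phase, the change from B3LYP-D3(BJ)/def2-SVP to B3LYP-D3(BJ)/def2-TZVP//B3LYP-D3(BJ)/def2-SVP raises the barrier, counted from the separated molecules, by 3.2 kcal/mol. And what of the reaction energy? The step comes out with a -20.9 kcal/mol reaction energy between the separate, relaxed molecules of the two sides, in electronic energy at B3LYP-D3(BJ)/def2-TZVP//B3LYP-D3(BJ)/def2-SVP in the gas phase.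

One level remains: what does PBE0-D3(BJ)/def2-TZVP give? For the barrier, the calculation has an 8.4 kcal/mol barrier above the separated molecules, in electronic energy at PBE0-D3(BJ)/def2-TZVP//B3LYP-D3(BJ)/def2-SVP in the gas phase. For the whole step, it has a -30.6 kcal/mol reaction energy between the separate, relaxed molecules of the two sides, in electronic energy at PBE0-D3(BJ)/def2-TZVP//B3LYP-D3(BJ)/def2-SVP in the gas phase. In electronic energy in the gas phase, the change from B3LYP-D3(BJ)/def2-SVP to PBE0-D3(BJ)/def2-TZVP//B3LYP-D3(BJ)/def2-SVP raises the barrier, counted from the separated molecules, by 1.2 kcal/mol.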